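`CO[c:8]1[cH:6][cH:9]o[cH:5]1.COC(OC)[CH:4]=[O:2]`

Only one group separates these two reactions: the group on C4, dimethoxymethyl in `COC(C=O)OC` and difluoromethyl in `O=CC(F)F`. Everything else is shared, including the diene `COc1ccoc1`. The dimethoxymethyl member is drawn as `CO[c:8]1[cH:6][cH:9]o[cH:5]1.COC(OC)[CH:4]=[O:2]>>COC(OC)[C@H:4]1[C@H:5]2O[C@H:9]([CH:6]=[C:8]2OC)[O:2]1`. Read atom by atom, the drawing has two new bonds: C5-C4 forms between one end of the diene and the carbonyl carbon, and C9-O2 forms between the other end of the diene and the carbonyl oxygen. In the same step C5-C8 and C6-C9 drop to single bonds, C8-C6 rises to a double bond, and C4-O2 drops to a single bond. The varied group sits on C4, an atom that gains a bond.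

A sceptic wants that change tested before saying anything about it. Does it touch the barrier at all, and in which direction? What does it do at the transition state? Where does each step end? The drawing gives structures; the barrier has to come from the calculation. Energies are given in electronic energy at ωB97M-V/def2-TZVP//B3LYP-D3(BJ)/def2-SVP in the gas phase and a barrier is counted from the separated molecules, unless something else is named. On the barrier, going from the difluoromethyl member to the dimethoxymethyl member raises the barrier in electronic energy above the separated molecules at ωB97M-V/def2-TZVP//B3LYP-D3(BJ)/def2-SVP in the gas phase by 3.4 kcal/mol, from 11.8 kcal/mol to 15.2 kcal/mol.

That number leaves the saddle points themselves to be inspected, one member at a time. In the dimethoxymethyl member the reacting atoms form a ring of six atoms, in an exo transition state. In the difluoromethyl member the reacting atoms form a ring of six atoms, in an exo transition state. Any talk of how far a bond has come needs its terms: the charges are IAO charges and the bond orders are of Wiberg's kind, in the IAO basis, at B3LYP-D3(BJ)/def2-SVP.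

The varied group stands on C4. The bond to inspect next is C5-C4, with C9-O2 beside it. Which of the two has come further with the dimethoxymethyl group in place? At the transition state of the dimethoxymethyl member, C5-C4 is further along than C9-O2. And with the difluoromethyl group on C4? At the transition state of the difluoromethyl member, C9-O2 is less advanced than C5-C4. How far along the path does each saddle point stand? The transition state is central in both members. Do the finer measures at the saddle point separate the pair? The two members are about the same in the mean share of their change in bond order that the two forming bonds have made, the charge on C5, the charge on C9, the charge on C4, the charge on O2 and the synchronicity, all at the transition state.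

The far end of the path still has to be checked: where does each step finish, relative to its separate molecules? The reaction energy in electronic energy between the separate, relaxed molecules of the two sides at ωB97M-V/def2-TZVP//B3LYP-D3(BJ)/def2-SVP in the gas phase for the difluoromethyl member, -11.4 kcal/mol, is lower than that for the dimethoxymethyl member, -8.7 kcal/mol. One last check concerns the energies themselves. What does the geometry's own level give for the pair? The barrier in electronic energy above the separated molecules at B3LYP-D3(BJ)/def2-SVP in the gas phase for the difluoromethyl member, 9.4 kcal/mol, is lower than that for the dimethoxymethyl member, 13.7 kcal/mol.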